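Student: How much does the barrier of this step depend on the level of theory you choose?

Tutor: Let us read the structures before any energy. Here is the step as drawn: `O=C(c1ccc([C:1]#[N+:3][S-:2])cc1)C(F)(F)F.CO[CH:4]=[CH2:8]>>CO[C@@H:4]1[S:2][N:3]=[C:1](c2ccc(C(=O)C(F)(F)F)cc2)[CH2:8]1`. On the left, C1 carries a benzene ring, and at the opposite end of that ring sits a ketone carbonyl bearing a trifluoromethyl group. C1 is triple-bonded to N3, which has a formal plus charge, and N3 is bonded to S2, which has a formal minus charge. In the partner, C4 carries a methoxy group and one hydrogen, and C8 is the methylene end of the double bond. Reading across to the right, C1-C8 and S2-C4 are new bonds, and C8-C4 drops to a single bond. C1-N3 is drawn triple on the left and double on the right. So C1, N3, S2, C4 and C8 close a five-membered ring, with the methoxy group on C4 and the benzene ring on C1.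

The step drawn here, read from left to right, is a 1,3-dipolar cycloaddition of a nitrile sulfide to an alkene.

The saddle point and the minima on both sides were optimised at B3LYP-D3(BJ)/def2-SVP, and every other level here is a single point on those same structures. That leaves some open questions. How high is the barrier at the level of the optimisation? What does each other level do to that number, and in which direction? What becomes of the reaction energy?

The level is B3LYP-D3(BJ)/def2-SVP in the gas phase and the energies are given in electronic energy, unless something else is named; a barrier is counted from the separated molecules.

Take the shifts before the barriers. Change the basis set alone, and set against B3LYP-D3(BJ)/def2-SVP, B3LYP-D3(BJ)/def2-TZVP//B3LYP-D3(BJ)/def2-SVP raises the barrier, counted from the separated molecules, by 2.4 kcal/mol, both in electronic energy in the gas phase. Keep the original basis set and change the functional, and set against B3LYP-D3(BJ)/def2-SVP, PBE0-D3(BJ)/def2-SVP//B3LYP-D3(BJ)/def2-SVP moves the barrier, counted from the separated molecules, by 0.2 kcal/mol, which counts as about the same, both in electronic energy in the gas phase. Stay on that basis set with another functional, and set against B3LYP-D3(BJ)/def2-SVP, ωB97X-D/def2-SVP//B3LYP-D3(BJ)/def2-SVP raises the barrier, counted from the separated molecules, by 3.8 kcal/mol, both in electronic energy in the gas phase. The final level changes functional and basis set in one go, and set against B3LYP-D3(BJ)/def2-SVP, ωB97M-V/def2-TZVP//B3LYP-D3(BJ)/def2-SVP raises the barrier, counted from the separated molecules, by 5.2 kcal/mol, both in electronic energy in the gas phase.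

With the shifts in hand, we can place the barriers themselves, level by level and in the same order. In the calculation, the reference is a barrier in electronic energy above the separated molecules at B3LYP-D3(BJ)/def2-SVP in the gas phase that comes to 2.9 kcal/mol. Beside it stands a barrier in electronic energy above the separated molecules at B3LYP-D3(BJ)/def2-TZVP//B3LYP-D3(BJ)/def2-SVP in the gas phase that comes to 5.3 kcal/mol. Next comes a barrier in electronic energy above the separated molecules at PBE0-D3(BJ)/def2-SVP//B3LYP-D3(BJ)/def2-SVP in the gas phase that comes to 2.7 kcal/mol. Then we have a barrier in electronic energy above the separated molecules at ωB97X-D/def2-SVP//B3LYP-D3(BJ)/def2-SVP in the gas phase that comes to 6.7 kcal/mol. The series ends with a barrier in electronic energy above the separated molecules at ωB97M-V/def2-TZVP//B3LYP-D3(BJ)/def2-SVP in the gas phase that comes to 8.1 kcal/mol.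

Now the other end of the path, from the separated reactants to the product, again in the same order of levels. The calculation starts here from a -43.9 kcal/mol reaction energy in electronic energy between the separate, relaxed molecules of the two sides at B3LYP-D3(BJ)/def2-SVP in the gas phase. Beside it stands a -41.0 kcal/mol reaction energy in electronic energy between the separate, relaxed molecules of the two sides at B3LYP-D3(BJ)/def2-TZVP//B3LYP-D3(BJ)/def2-SVP in the gas phase. Next comes a -53.0 kcal/mol reaction energy in electronic energy between the separate, relaxed molecules of the two sides at PBE0-D3(BJ)/def2-SVP//B3LYP-D3(BJ)/def2-SVP in the gas phase. Then we have a -50.8 kcal/mol reaction energy in electronic energy between the separate, relaxed molecules of the two sides at ωB97X-D/def2-SVP//B3LYP-D3(BJ)/def2-SVP in the gas phase. The closing entry is a -52.5 kcal/mol reaction energy in electronic energy between the separate, relaxed molecules of the two sides at ωB97M-V/def2-TZVP//B3LYP-D3(BJ)/def2-SVP in the gas phase.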